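The reaction `C1CC1[N+:2](=[CH2:4])[O-:5].CC(=O)OCC[C:8]#[CH:1]>>CC(=O)OCC[C:8]1=[CH:1][CH2:4][N:2](C2CC2)[O:5]1` has to make two new bonds, C4-C1 and O5-C8. C4 and O5 are the two ends of a three-atom unit with N2 in the middle, and C1 and C8 are the two carbons of the alkyne. Nothing has to break outright, yet C4-N2 drops to a single bond and C1-C8 ends as a double bond, while C1, C4, N2, O5 and C8 close up into a five-membered ring.

One partner, `[CH2:4]=[N+:2]([O-:5])C1CC1`, stays the same in both reactions, with its cyclopropyl group on N2. The change is on the alkyne partner. In `[CH:1]#[C:8]CCOC(C)=O` the methylene on C8 carries the acetoxymethyl group, and in `[CH:1]#[C:8]CN(C)C(C)=O` that methylene carries the acetyl(methyl)amino group. The varied group therefore stands on no reacting atom but on an atom next to one: the methylene lies between it and C8.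

Does a change at that distance reach the barrier at all? If it does, does it show at O5-C8, the new bond at the carbon nearest the group, or at C4-C1, on the other alkyne carbon? And does it alter where the step ends?

The barrier comes first. In what follows, energies are given in electronic energy at ωB97M-V/def2-TZVP//B3LYP-D3(BJ)/def2-SVP in the gas phase and a barrier is counted from the separated molecules, unless something else is named. For the pair in hand, going from the acetoxymethyl member to the acetyl(methyl)amino member lowers the barrier in electronic energy above the separated molecules at ωB97M-V/def2-TZVP//B3LYP-D3(BJ)/def2-SVP in the gas phase by 3.1 kcal/mol, from 12.6 kcal/mol to 9.5 kcal/mol.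

Now for the two transition states, where the reacting atoms form a ring of five atoms in each member. For the charges that come up here, the bond orders are of Wiberg's kind, in the IAO basis and the charges are IAO charges, at B3LYP-D3(BJ)/def2-SVP. How far along the path does each saddle point stand? The transition state is early in both members. The acetoxymethyl member has lengths of 2.10 Å for C4-C1 and 2.17 Å for O5-C8 at the transition state of the acetoxymethyl member. The acetyl(methyl)amino member has lengths of 2.14 Å for C4-C1 and 2.17 Å for O5-C8 at the transition state of the acetyl(methyl)amino member.

Take the bond nearest the change. What happens at O5-C8, and to the charges on the atoms that are reacting? The two members are about the same in the O5-C8 distance, the charge on C4, the charge on O5, the charge on C1 and the charge on C8, all at the transition state.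

What of C4-C1, at the alkyne carbon away from the methylene? Here the calculation has C4-C1 at the transition state of the acetyl(methyl)amino member, 2.14 Å, is longer than that bond at the transition state of the acetoxymethyl member, 2.10 Å.

Where does each step end, once the five-membered ring is closed? The reaction energy in electronic energy between the separate, relaxed molecules of the two sides at ωB97M-V/def2-TZVP//B3LYP-D3(BJ)/def2-SVP in the gas phase for the acetyl(methyl)amino member, -54.9 kcal/mol, is lower than that for the acetoxymethyl member, -53.2 kcal/mol.

Beside the two barriers above stands a second pair, and the barrier in electronic energy above the separated molecules at B3LYP-D3(BJ)/def2-SVP in the gas phase for the acetyl(methyl)amino member, 4.3 kcal/mol, is lower than that for the acetoxymethyl member, 6.5 kcal/mol.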